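`C[BH-:5](C)[O+:3]=[C:4](c1ccoc1)C1CC1`

Start with C4 in `C[BH-:5](C)[O+:3]=[C:4](c1ccoc1)C1CC1>>C[B:5](C)[O:3][C@H:4](c1ccoc1)C1CC1`. On the left it carries a furan ring and a cyclopropyl ring and is joined by a double bond to O3, which bears a formal plus charge. O3 is bonded to B5, which bears a formal minus charge and holds two methyl groups and the hydrogen H5. On the right, the former H5 sits on C4, which now carries four different groups: the former H5, O3, the furan ring and the cyclopropyl ring. Both formal charges are gone, and the two methyl groups stay on B5. So the H5-C4 bond forms, the B5-H5 bond breaks, and C4-O3 drops to a single bond. The step drawn here, read from left to right, is a hydride shift from boron to carbon in the Lewis adduct of a borane and a carbonyl compound.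

The saddle point between these two structures and the minima on both sides were optimised at B3LYP-D3(BJ)/def2-SVP. The two further levels, PBE0-D3(BJ)/def2-SVP and PBE0-D3(BJ)/def2-TZVP, are single points on those same structures. Anyone handed one barrier for this step has three things to ask. How high is the barrier for taking H5 from B5 to C4? By how much does that number differ from one level to the next? And how does the reaction energy read at each level?

For the energies, here the level is B3LYP-D3(BJ)/def2-SVP in the gas phase, energies are told in electronic energy and a barrier is measured from the reactant at its lowest located minimum, save where something else is named. The differences come ahead of the barriers themselves. In the calculation, from B3LYP-D3(BJ)/def2-SVP to PBE0-D3(BJ)/def2-SVP//B3LYP-D3(BJ)/def2-SVP the barrier, counted from the reactant at its lowest located minimum, falls by 2.2 kcal/mol; both barriers are in electronic energy in the gas phase. Taking the second single-point level instead, from B3LYP-D3(BJ)/def2-SVP to PBE0-D3(BJ)/def2-TZVP//B3LYP-D3(BJ)/def2-SVP the barrier, counted from the reactant at its lowest located minimum, falls by 2.6 kcal/mol; both barriers are in electronic energy in the gas phase. For the passage of H5 from B5 to C4, one set of structures, the saddle point and the minima on both sides as optimised at B3LYP-D3(BJ)/def2-SVP, gives a barrier in electronic energy above the reactant at its lowest located minimum in the gas phase of 14.7 kcal/mol at B3LYP-D3(BJ)/def2-SVP, 12.5 kcal/mol at PBE0-D3(BJ)/def2-SVP and 12.1 kcal/mol at PBE0-D3(BJ)/def2-TZVP.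

Now the whole step, from the structure on the left to the structure on the right. The calculation assigns it a -32.8 kcal/mol reaction energy in electronic energy between the reactant and the product, each at its lowest located minimum at B3LYP-D3(BJ)/def2-SVP in the gas phase. The first single-point level assigns it a -34.5 kcal/mol reaction energy in electronic energy between the reactant and the product, each at its lowest located minimum at PBE0-D3(BJ)/def2-SVP//B3LYP-D3(BJ)/def2-SVP in the gas phase. Last comes a -33.7 kcal/mol reaction energy in electronic energy between the reactant and the product, each at its lowest located minimum at PBE0-D3(BJ)/def2-TZVP//B3LYP-D3(BJ)/def2-SVP in the gas phase.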